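`CO[B:9](OC)[C@H:2]1[CH:8]=[CH:5][CH:1]=[C:6]1Cl`

Take the bonds that have to be made and broken, B9-C8 and B9-C2, and read them off the step as drawn: `CO[B:9](OC)[C@H:2]1[CH:8]=[CH:5][CH:1]=[C:6]1Cl>>CO[B:9](OC)[C@@H:8]1[CH:2]=[C:6](Cl)[CH:1]=[CH:5]1`. On the left, a five-membered carbon ring carries boron B9 on C2 and a chlorine on C6, a ring neighbour of C2. On the right, B9 stands on C8, the other ring neighbour of C2, and the chlorine stays on C6. So B9-C8 forms and B9-C2 breaks. And what of the double bonds in the ring? C2-C6 rises to a double bond and C5-C1 rises to a double bond, while C8-C5 drops to a single bond and C1-C6 drops to a single bond. The step drawn here, read from left to right, is a [1,5]-sigmatropic shift of a boryl group around a cyclopentadiene ring.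

The saddle point and the minima on both sides were optimised at B3LYP-D3(BJ)/def2-SVP, and every other level here is a single point on those geometries. How high is the barrier, and how far does the number differ from level to level? What follows is electronic energy at B3LYP-D3(BJ)/def2-SVP in the gas phase, with each barrier counted from the reactant at its lowest located minimum, wherever nothing else is named. The calculation gives a barrier that comes to 15.2 kcal/mol above the reactant at its lowest located minimum, in electronic energy at B3LYP-D3(BJ)/def2-SVP in the gas phase. For the step from end to end, you have a reaction energy that comes to -0.4 kcal/mol between the reactant and the product, each at its lowest located minimum, in electronic energy at B3LYP-D3(BJ)/def2-SVP in the gas phase.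

Now keep the functional and change the basis set, which brings you to B3LYP-D3(BJ)/def2-TZVP. Here you find a barrier that comes to 15.4 kcal/mol above the reactant at its lowest located minimum, in electronic energy at B3LYP-D3(BJ)/def2-TZVP//B3LYP-D3(BJ)/def2-SVP in the gas phase. Beside it stands a reaction energy that comes to -1.4 kcal/mol between the reactant and the product, each at its lowest located minimum, in electronic energy at B3LYP-D3(BJ)/def2-TZVP//B3LYP-D3(BJ)/def2-SVP in the gas phase. Set against B3LYP-D3(BJ)/def2-SVP, B3LYP-D3(BJ)/def2-TZVP//B3LYP-D3(BJ)/def2-SVP moves the barrier, counted from the reactant at its lowest located minimum, by 0.2 kcal/mol: the two values count as about the same; both barriers are in electronic energy in the gas phase.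

What about a new functional? Start with ωB97X-D/def2-SVP. You get a barrier that comes to 14.3 kcal/mol above the reactant at its lowest located minimum, in electronic energy at ωB97X-D/def2-SVP//B3LYP-D3(BJ)/def2-SVP in the gas phase. The two ends of the step show a reaction energy that comes to -1.0 kcal/mol between the reactant and the product, each at its lowest located minimum, in electronic energy at ωB97X-D/def2-SVP//B3LYP-D3(BJ)/def2-SVP in the gas phase. Set against B3LYP-D3(BJ)/def2-SVP, ωB97X-D/def2-SVP//B3LYP-D3(BJ)/def2-SVP moves the barrier, counted from the reactant at its lowest located minimum, by 0.9 kcal/mol: the two values count as about the same; both barriers are in electronic energy in the gas phase.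

Hold that functional and change the basis set: what does ωB97X-D/6-311+G(d,p) say? The same saddle point now carries a barrier that comes to 14.8 kcal/mol above the reactant at its lowest located minimum, in electronic energy at ωB97X-D/6-311+G(d,p)//B3LYP-D3(BJ)/def2-SVP in the gas phase. For the two ends, you read a reaction energy that comes to -2.2 kcal/mol between the reactant and the product, each at its lowest located minimum, in electronic energy at ωB97X-D/6-311+G(d,p)//B3LYP-D3(BJ)/def2-SVP in the gas phase. Set against B3LYP-D3(BJ)/def2-SVP, ωB97X-D/6-311+G(d,p)//B3LYP-D3(BJ)/def2-SVP moves the barrier, counted from the reactant at its lowest located minimum, by 0.4 kcal/mol: the two values count as about the same; both barriers are in electronic energy in the gas phase.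

Turn to ωB97M-V/def2-TZVP. On the same geometries you find a barrier that comes to 14.3 kcal/mol above the reactant at its lowest located minimum, in electronic energy at ωB97M-V/def2-TZVP//B3LYP-D3(BJ)/def2-SVP in the gas phase. With it comes a reaction energy that comes to -1.2 kcal/mol between the reactant and the product, each at its lowest located minimum, in electronic energy at ωB97M-V/def2-TZVP//B3LYP-D3(BJ)/def2-SVP in the gas phase. Set against B3LYP-D3(BJ)/def2-SVP, ωB97M-V/def2-TZVP//B3LYP-D3(BJ)/def2-SVP moves the barrier, counted from the reactant at its lowest located minimum, by 0.9 kcal/mol: the two values count as about the same; both barriers are in electronic energy in the gas phase.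

Which level remains? On these geometries you meet a barrier that comes to 12.2 kcal/mol above the reactant at its lowest located minimum, in electronic energy at M06-2X/6-31G(d)//B3LYP-D3(BJ)/def2-SVP in the gas phase. The two ends of the step give a reaction energy that comes to -1.7 kcal/mol between the reactant and the product, each at its lowest located minimum, in electronic energy at M06-2X/6-31G(d)//B3LYP-D3(BJ)/def2-SVP in the gas phase. Set against B3LYP-D3(BJ)/def2-SVP, M06-2X/6-31G(d)//B3LYP-D3(BJ)/def2-SVP lowers the barrier, counted from the reactant at its lowest located minimum, by 3.0 kcal/mol; both barriers are in electronic energy in the gas phase.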